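Let us put `C=[CH:3][NH:4][C:2](=O)[NH:7]O` on the board and read it as drawn. C2 is a carbonyl carbon with a nitrogen on either side. N4 carries a hydrogen and the vinyl group, which it holds through C3. N7 carries a hydrogen and a hydroxyl group. The products are `C=[CH:3][NH:7]O` and `O=[C:2]=[NH:4]`. The vinyl carbon C3 ends up on N7, and N4 leaves with the carbonyl carbon.

We go through the bonds one by one. N7-C3 forms. N4-C3 breaks. N7-C2 breaks. N4-C2 rises to a double bond, as the drawn product shows. The four reacting atoms, C2, N4, C3 and N7, make up a ring of four atoms at the saddle point.

For the energies we need a convention: barriers are counted from the minimum at the reactant end of the path; unless something else is named they are given in electronic energy, in the gas phase, at B3LYP-D3(BJ)/def2-SVP. This is also the level at which the saddle point and the minima on both sides were optimised; each other level is a single point on those geometries.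

What do we want to know? How high is the climb to that four-membered arrangement? And what does the number do when we leave out the dispersion term, or when we go to another functional with another basis set?

We take the shifts before the barriers. With the dispersion term left out, going from B3LYP-D3(BJ)/def2-SVP to B3LYP/def2-SVP//B3LYP-D3(BJ)/def2-SVP, in electronic energy in the gas phase, moves the barrier, counted from the minimum at the reactant end of the path, by 0.6 kcal/mol, which counts as about the same. For the third level, going from B3LYP-D3(BJ)/def2-SVP to ωB97M-V/def2-TZVP//B3LYP-D3(BJ)/def2-SVP, in electronic energy in the gas phase, moves the barrier, counted from the minimum at the reactant end of the path, by 0.7 kcal/mol, which counts as about the same.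

Now the barriers themselves, in the same order of levels. At the geometry's own level we find a barrier of 70.3 kcal/mol in electronic energy above the minimum at the reactant end of the path at B3LYP-D3(BJ)/def2-SVP in the gas phase. Next on the board comes a barrier of 71.0 kcal/mol in electronic energy above the minimum at the reactant end of the path at B3LYP/def2-SVP//B3LYP-D3(BJ)/def2-SVP in the gas phase. The third entry is a barrier of 69.6 kcal/mol in electronic energy above the minimum at the reactant end of the path at ωB97M-V/def2-TZVP//B3LYP-D3(BJ)/def2-SVP in the gas phase.

The reaction energies get a corner of their own. In the calculation the step has a reaction energy in electronic energy between the minima at the two ends of the path at B3LYP-D3(BJ)/def2-SVP in the gas phase that comes to 14.6 kcal/mol. Beside it we write a reaction energy in electronic energy between the minima at the two ends of the path at B3LYP/def2-SVP//B3LYP-D3(BJ)/def2-SVP in the gas phase that comes to 14.8 kcal/mol. The row closes with a reaction energy in electronic energy between the minima at the two ends of the path at ωB97M-V/def2-TZVP//B3LYP-D3(BJ)/def2-SVP in the gas phase that comes to 14.0 kcal/mol.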